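Bonds to track in `CC(C)(C)O/[CH:3]=[CH:4]/[CH2:5][B:7](Cl)Cl>>CC(C)(C)O[C@H:3]([CH:4]=[CH2:5])[B:7](Cl)Cl`: B7-C5 breaks and B7-C3 forms, which carries the boron atom from one end of a three-carbon chain to the other. The starting molecule is a dichloroborane: B7 has three neighbours, two chlorines and the methylene carbon C5. C5 bears two hydrogens and is joined to C4, and C4 is double-bonded to C3. C4 carries one hydrogen. C3 carries one hydrogen and the ether oxygen of a tert-butoxy group, whose other bond goes to a carbon with three methyl groups. That oxygen and C5 are drawn on opposite sides of the double bond, a trans arrangement. The double bond shifts along the chain in the same step: C5-C4 rises to a double bond and C4-C3 drops to a single bond. In the product, C5 is the methylene end of a new vinyl group. C3 now bears four different groups, namely hydrogen, the tert-butoxy oxygen, the dichloroboryl group and that vinyl group, and the drawing gives it one defined configuration.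

Of this reaction's class 32 reactions are computed by us and summarised on a card (the numbers of one class's reactions, counted together); each is, as drawn, a 1,3-borotropic shift of an allylboron compound; without exception they start from an allyldichloroborane with an (E) group on the far end carbon of the allyl part. A barrier counts from the minimum at the reactant end of the path; all energies are electronic, at ωB97M-V/def2-TZVP//B3LYP-D3(BJ)/def2-SVP in the gas phase. The barriers on the card centre on a median of 22.5 kcal/mol and, for eight of ten, stay between 21.0 kcal/mol and 25.6 kcal/mol. The card's test on itself: each member is left out in turn and given the median of the others; the mean absolute error is 1.3 kcal/mol, and 84% of the estimates lie within two kcal/mol. Made without this reaction, the estimate is 22.5 kcal/mol. This reaction's calculated barrier is 24.2 kcal/mol. The range of eight in ten of the card's barriers has this one inside it. By 1.7 kcal/mol the estimate is too low: a miss larger than the card's mean error, 1.3 kcal/mol. At the saddle point, for B7-C3 the card's middle eight tenths run from 1.73 Å to 1.77 Å, the card's estimate is 1.76 Å, the calculated length 1.72 Å; for B7-C5 the card's middle eight tenths run from 1.85 Å to 1.92 Å, the card's estimate is 1.89 Å, the calculated length 1.95 Å.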